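`CCC[CH2:9][OH:4].N#CC[N:2]=[CH2:6]>>CCC[CH:9]=[O:4].N#CC[NH:2][CH3:6]`

`CCC[CH2:9][OH:4].C1CC1[N:2]=[CH2:6]>>CCC[CH:9]=[O:4].C1CC1[NH:2][CH3:6]`

The two reactions shown share their class: either one, taken from left to right as drawn, is an uncatalysed transfer of two hydrogens from an alcohol to an imine.

Both reactions have the same alcohol on the left-hand side, a straight chain of four carbons that ends in C9, and the same aldehyde, butanal, on the right-hand side. C9 carries H9 in the alcohol, and O4 carries H4. Beside the alcohol stands an imine, with C6 as its methylene end and N2 as its nitrogen. Beside the aldehyde stands a secondary amine, in which C6 is now a methyl carbon. The right-hand side has two bonds that the left-hand side lacks, H9-C6 and H4-N2, while H9-C9 and O4-H4 are gone. C9-O4 rises to a double bond, and C6-N2 drops to a single bond. The one group changed from one member to the other is the substituent on N2: a cyanomethyl group in the cyanomethyl member and a cyclopropyl group in the cyclopropyl member. On each side of each reaction this group is bonded directly to N2, an atom whose bonds change. In the cyanomethyl member, one methylene carbon separates the cyano group from N2. In the cyclopropyl member, one carbon of the three-membered ring is the atom bonded to N2.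

The four reaction energies are electronic energies, computed at B3LYP-D3(BJ)/def2-SVP; structures are not part of the comparison: reactants and products are the gas-phase ones in both media; a difference of 1.0 kcal/mol or less is too close to call; above that, the lower reaction energy is the more negative or less positive one; for both members the reaction energy is taken between the separate, relaxed molecules of the two sides, right-hand side less left-hand side.

The reaction energies in the gas phase are -12.6 kcal/mol (the cyanomethyl member) and -9.2 kcal/mol (the cyclopropyl member): a difference of 3.4 kcal/mol, and the cyanomethyl member lies lower.

Taken in a conductor-like polarizable continuum model of acetonitrile, the reaction energy is -13.2 kcal/mol in the cyanomethyl member's case and -8.7 kcal/mol in the cyclopropyl member's: a difference of 4.5 kcal/mol, and the cyanomethyl member lies lower.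

The cyclopropyl member's reaction energy less the cyanomethyl member's equals the energy of an exchange on paper, in which the cyclopropyl member's reaction runs forwards and the cyanomethyl member's backwards.

On going from the gas phase to the conductor-like model of acetonitrile the reaction energy of the cyanomethyl member shifts by -0.6 kcal/mol, the one of the cyclopropyl member by +0.5 kcal/mol; the difference reads +3.4 kcal/mol in the gas phase and +4.5 kcal/mol in the conductor-like model of acetonitrile and so changes by 1.1 kcal/mol.

The count for this class covers 133 pairs built from 123 reactions: 0.5 kcal/mol is the median size of a difference's change, 0.6 kcal/mol that of a reaction energy's shift; in eight pairs out of ten the change is 1.0 kcal/mol or less; 91 pairs can be ranked in the gas phase, and in the conductor-like model of acetonitrile the ranking is unchanged in 89, reversed in none and lost, as too close, in 2; that count includes this pair.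

If a further pair from the class is to be judged, the difference in the gas phase is kept as the estimate in the conductor-like model of acetonitrile, with 1.0 kcal/mol either way covering eight cases out of ten; the lower member stays the lower in 89 of 91 pairs that can be ranked; the 0.5 kcal/mol of a difference compares with 0.6 kcal/mol for a reaction energy on its own: larger, though not double; what is measured is the change of medium, not the error of the continuum model.

Carried over unchanged, this pair's difference would be off by 1.1 kcal/mol, outside the 1.0 kcal/mol allowed; the ranking is the same both times: the cyanomethyl member lies lower in the gas phase and in the conductor-like model of acetonitrile.

How often such an estimate holds was counted on some computed cases of the class; for further cases it may hold less often.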